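`C[C:6]1(C)[S:8][CH:3]=[CH:1][CH:5]=[C:9]1[N+](=O)[O-]`

Two methyl groups sit on C6 and a nitro group sits on the neighbouring C9 in the reaction `C[C:6]1(C)[S:8][CH:3]=[CH:1][CH:5]=[C:9]1[N+](=O)[O-]>>C[C:6](C)=[C:9]([N+](=O)[O-])/[CH:5]=[CH:1]\[CH:3]=[S:8]`. The reactant is a six-membered ring holding one sulfur atom. In that ring, S8 is bonded to C6 and to C3, and C6 is bonded to C9. The two drawn double bonds of the ring lie between C3 and C1 and between C5 and C9. C3, C1 and C5 each carry one hydrogen atom, and C6 carries none.

On the right-hand side the ring is gone. S8 is doubly bonded to C3 at one end of an open chain, and C6, with both methyl groups still on it, is doubly bonded to C9 at the other end. C9 keeps the nitro group. As drawn, S8-C6 breaks, and no pair of atoms becomes newly bonded. S8-C3 rises to a double bond, C6-C9 rises to a double bond and C5-C1 rises to a double bond. C9-C5 drops to a single bond, and C1-C3 drops to a single bond.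

The step drawn here, read from left to right, is a six-electron ring opening of a 2H-thiopyran, in which the bond from sulfur to the saturated ring carbon breaks, to an open-chain thiocarbonyl compound with a cis middle double bond.

Throughout, unless something else is named, barriers are counted from the minimum at the reactant end of the path and given in electronic energy, in the gas phase, at B3LYP-D3(BJ)/def2-SVP. For the bonds, by bond order is meant the Wiberg bond order in the IAO basis. The drawing leaves three matters open: the place of the transition state on the path, the extent of the bond change there, and the height of the barrier.

The path runs in one stage. The bond to watch along it is S8-C6. At 2% of the stretch of the path in which the bonds change, the electronic energy at B3LYP-D3(BJ)/def2-SVP in the gas phase is 7.9 kcal/mol above the minimum at the reactant end of the path, with S8-C6 at 1.99 Å (bond order 0.88).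

By what point has S8-C6 made half of its change? S8-C6 has made half of its change by 44% of the stretch of the path in which the bonds change.

Where does the transition state lie? 65% of that stretch lies before the transition state.

How far has the bond change come at that saddle point? Judged by how far the bond change has come at the transition state, 77% (under 40% early, over 60% late), the transition state is late; the per cent of the stretch says where it lies on the way, which is another measure.

How high is the barrier? The calculation gives a barrier that comes to 23.5 kcal/mol in electronic energy above the minimum at the reactant end of the path at B3LYP-D3(BJ)/def2-SVP in the gas phase. Beside it stands a barrier that comes to 30.5 kcal/mol in electronic energy above the minimum at the reactant end of the path at ωB97M-V/def2-TZVP//B3LYP-D3(BJ)/def2-SVP in the gas phase.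

S8 and C6 are again the atoms to look at. At 98% of the stretch of the path in which the bonds change, the electronic energy at B3LYP-D3(BJ)/def2-SVP in the gas phase is 22.4 kcal/mol above the minimum at the reactant end of the path, with S8-C6 at 3.02 Å (bond order 0.07). For the step as a whole, the calculation arrives at a reaction energy of 20.9 kcal/mol in electronic energy between the minima at the two ends of the path at B3LYP-D3(BJ)/def2-SVP in the gas phase.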